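`COc1ccc([C:8](=[O:7])[CH2:5][B:2](C)C)cc1>>COc1ccc([C:8]([O:7][B:2](C)C)=[CH2:5])cc1`

`C[B:2](C)[CH2:5][C:8](c1c(F)c(F)c(F)c(F)c1F)=[O:7]>>C[B:2](C)[O:7][C:8](c1c(F)c(F)c(F)c(F)c1F)=[CH2:5]`

Read from left to right, both reactions drawn here are of one class: each is a 1,3-shift of boron from carbon to oxygen in an alpha-boryl ketone.

The single change between the two structures is the aryl group on C8: a 4-methoxyphenyl ring in the 4-methoxyphenyl member and a pentafluorophenyl ring in the pentafluorophenyl member. In the 4-methoxyphenyl member, the methoxy group stands on the ring carbon opposite the one joined to C8. In the pentafluorophenyl member, each of the five remaining ring carbons carries a fluorine atom.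

The rest of the drawing is common to both reactants. Each is a ketone in which C8 carries O7 through a double bond, the aryl ring through a single bond, and the methylene carbon C5. C5 in turn bears the boron atom B2, and two methyl groups complete the substitution at boron. Each reaction has one molecule on either side of the arrow.

In both members, B2-O7 forms and B2-C5 breaks. In the same step, C5-C8 rises to a double bond and C8-O7 drops to a single bond.

The aryl group is bonded directly to C8. That carbon holds no bond to boron in either structure, and its neighbours C5 and O7 are the atoms between which boron shifts.

Each product is a boron enol ether: C8 bears the aryl ring, the methylene end C5 and O7, and O7 bears the dimethylboryl group.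

At 1.0 kcal/mol or less a gap counts as too close to call; one set of geometries, from B3LYP-D3(BJ)/def2-SVP, serves both kinds of energy, and the harmonic frequencies come from there too; the level B3LYP-D3(BJ)/def2-SVP and the gas phase apply to every barrier here; the zero of both barriers is the reactant at its lowest located minimum; 298.15 K and 1 atm, ideal gas, are the conditions of the free energies.

The 4-methoxyphenyl member's barrier stands at 8.3 kcal/mol and the pentafluorophenyl member's at 12.2 kcal/mol in electronic energy; between the two lies a gap of 3.9 kcal/mol, the 4-methoxyphenyl member being the lower.

In free energy the barrier is 10.3 kcal/mol for the 4-methoxyphenyl member and 13.5 kcal/mol for the pentafluorophenyl member; the 4-methoxyphenyl member's is the lower by 3.2 kcal/mol.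

With the change of the kind of energy the 4-methoxyphenyl member's barrier moves by +2.0 kcal/mol and the pentafluorophenyl member's by +1.3 kcal/mol; with its sign, as the pentafluorophenyl member's barrier less the 4-methoxyphenyl member's, the gap reads +3.9 kcal/mol and then +3.2 kcal/mol: a move of 0.7 kcal/mol.

Across 30 counted pairs of 35 reactions in this class, 1.4 kcal/mol is the median size of a barrier's move and 1.0 kcal/mol that of a gap's; eight of ten gaps move by 2.0 kcal/mol or less; where the gap is called in electronic energy, in 23 pairs, the order holds in free energy in 19, turns in none and is too close to call in 4; this pair is one of those counted.

Turning to a further pair of the class, the gap in electronic energy carries over to free energy as it is, within 2.0 kcal/mol in eight cases of ten; the barriers themselves move somewhat further: 1.4 kcal/mol in the median against 1.0 kcal/mol, less than twice as far; how true the harmonic treatment is lies outside these numbers.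

This pair's own move of the gap, 0.7 kcal/mol, lies within the 2.0 kcal/mol that covers eight cases of ten; the order of the two holds, with the 4-methoxyphenyl member the lower in electronic energy as in free energy.

How often such an estimate holds was counted on some computed cases of the class; for further cases it may hold less often.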